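Which bonds have to be made and broken, and between which labelled atoms, in `C1CC1[N+:4](=[CH2:1])[O-:8].CC/[CH:6]=[CH:9]/C=O>>CC[C@@H:6]1[CH2:1][N:4](C2CC2)[O:8][C@H:9]1C=O`?

The step drawn here, read from left to right, is a 1,3-dipolar cycloaddition of a nitrone to an alkene.

Two bonds form: C1-C6 and O8-C9. C1-N4, the double bond of the nitrone, drops to a single bond. C6-C9, the double bond of the alkene, drops to a single bond. N4-O8 is drawn as a single bond on both sides of the arrow. No drawn bond breaks.

What does the nitrone bring to these changes? It offers three reacting atoms in a row: C1, N4 and O8. C1 is a methylene end with two hydrogens. N4 bears the formal positive charge and, besides C1 and O8, a cyclopropyl group, a three-membered carbon ring. O8 bears the formal negative charge and is bonded to N4 alone.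

What does the alkene bring? It is an aldehyde with a trans double bond between C6 and C9. C6 bears an ethyl group and one hydrogen. C9 bears the aldehyde group and one hydrogen. The carbon-oxygen double bond of the aldehyde group stands unchanged on both sides of the arrow.

Which end meets which? The methylene end C1 joins C6, the carbon with the ethyl group, and O8 joins C9, the carbon with the aldehyde group.

What is new in the product? A five-membered ring of three carbons, one nitrogen and one oxygen, with no formal charge on N4 or O8. C6 and C9 are drawn as stereocentres.

What is the shape at the saddle point? There the reacting atoms form a ring of five atoms, and the transition state is exo, with the aldehyde's carbonyl group s-cis to the reacting C6-C9 double bond.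

On geometries from B3LYP-D3(BJ)/def2-SVP throughout: electronic energies in the gas phase, with barriers from the separated molecules.

Between M06-2X/def2-TZVP and ωB97M-V/def2-TZVP this step's barrier moves by -0.8 kcal/mol: from 11.5 kcal/mol to 10.7 kcal/mol.

Over 299 steps of the class, computed alike, that change has a median of -0.7 kcal/mol; its middle eight tenths run from -1.3 kcal/mol to -0.2 kcal/mol: this step lies inside that span.

What to allow for on a next step of this class computed alike: 0.6 kcal/mol around the barrier at M06-2X/def2-TZVP with the class's median added, as in eight of ten or more of these steps.

For this step the sum is 10.8 kcal/mol and the barrier at ωB97M-V/def2-TZVP 10.7 kcal/mol: 0.1 kcal/mol apart, within the allowance; without the median added the miss is 0.8 kcal/mol; this step is itself among the 299 steps counted.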